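Groups at the reacting atoms, read straight off the drawing: `C[c:3]1[n:1][cH:2][cH:7][n:11][n:5]1.CC(=O)[C:6](C)=[CH2:4]>>CC(=O)[C@:6]1(C)[C@@:3]2(C)[N:1]=[CH:2][C@H:7]([N:11]=[N:5]2)[CH2:4]1`.

The step drawn here, read from left to right, is a Diels-Alder reaction of an azine with an alkene.

On the azine `C[c:3]1[n:1][cH:2][cH:7][n:11][n:5]1`, a six-membered ring with three nitrogens, C3 carries a methyl group and stands between N1 and N5. Across the ring, C7 carries a hydrogen and stands between C2 and N11. On the alkene `[CH2:4]=[C:6](C)C(C)=O`, C6 carries a methyl group and an acetyl group, and C4 is a methylene end with two hydrogens. The product `CC(=O)[C@@:6]1(C)[CH2:4][C@@H:7]2[CH:2]=[N:1][C@@:3]1(C)[N:5]=[N:11]2` is bicyclic, with C3 and C7 as bridgeheads and three two-atom bridges between them: N1-C2, N5-N11 and C6-C4. Two bonds form, C3-C6 and C7-C4. No drawn bond breaks outright, but the alkene double bond is gone: C6-C4 drops to a single bond. The azine ring as drawn is gone too. C3-N1, C3-N5, N11-C7 and C2-C7 each drop to a single bond, while N5-N11 and N1-C2 each rise to a double bond. C3 now bears its methyl group, C6, N1 and N5. C6 has four carbon neighbours: its methyl carbon, the acetyl carbonyl carbon, C3 and C4. C7 bears its hydrogen, C2, N11 and C4. C3, C6 and C7 are drawn as stereocentres.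

Both levels are run on one set of geometries, from B3LYP-D3(BJ)/def2-SVP; the energies are electronic, in the gas phase; reaction energies are differences between the separate, relaxed molecules of the two sides.

For this step the calculation gives a reaction energy of -7.8 kcal/mol at B3LYP-D3(BJ)/def2-SVP and of -12.2 kcal/mol at ωB97M-V/def2-TZVP; that is a shift of -4.4 kcal/mol.

For this class (586 counted steps), the median shift is -3.8 kcal/mol and eight of ten fall between -5.1 kcal/mol and -2.7 kcal/mol; this step is among those counted and lies inside that span.

For a further step in this class, the reaction energy at ωB97M-V/def2-TZVP is estimated as the one at B3LYP-D3(BJ)/def2-SVP less 3.8 kcal/mol, allowing 1.3 kcal/mol (how far that span reaches from its median); what the margin covers is the shift's spread among the counted steps, not the error of either level.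

On this step: -7.8 kcal/mol less 3.8 kcal/mol gives -11.6 kcal/mol; the value computed at ωB97M-V/def2-TZVP is -12.2 kcal/mol, 0.6 kcal/mol away, inside the margin.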